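`C=[CH:5][N:8](N)[C:1](C)=[O:9]`

Student: If a paper quotes a barrier for this vinyl shift from nitrogen to oxygen, how does the number depend on the level that stands behind it?

Tutor: Let us begin with the bonds. C5-O9 forms and N8-C5 breaks. That is all that is made and unmade as drawn: the vinyl carbon C5 leaves the amide nitrogen N8 and ends on the carbonyl oxygen O9. Two bonds adjust around this. N8-C1 rises to a double bond, and C1-O9 drops to a single bond. The reactant is `C=[CH:5][N:8](N)[C:1](C)=[O:9]` and the product is `C=[CH:5][O:9]/[C:1](C)=[N:8]/N`. N8 and O9 are both attached to C1, and C5 has to pass from one to the other. At the saddle point the reacting atoms C5, N8, C1 and O9 form a ring of four atoms.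

The saddle point and the minima on both sides of it were optimised at B3LYP-D3(BJ)/def2-SVP. The other two levels are single points on those same structures. Before any energy, one convention: unless something else is named, an energy here is an electronic energy at B3LYP-D3(BJ)/def2-SVP in the gas phase, and a barrier is counted from the minimum at the reactant end of the path.

Now the open questions. What does the dispersion term do to the climb out of the reactant minimum? What happens to that climb when the energy is taken at the other level with the other basis set? And how high is the saddle point at each of the three?

Take the shifts to begin with. For the dispersion term, the calculation finds that at B3LYP-D3(BJ)/def2-SVP, in electronic energy, the D3(BJ) dispersion term raises the barrier, counted from the minimum at the reactant end of the path, by 1.1 kcal/mol. Next comes the second change of level, where in electronic energy in the gas phase, the change from B3LYP-D3(BJ)/def2-SVP to M06-2X/def2-TZVP//B3LYP-D3(BJ)/def2-SVP moves the barrier, counted from the minimum at the reactant end of the path, by 0.7 kcal/mol, which counts as about the same.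

Then the barriers themselves, side by side: keeping the structures of the saddle point and of the minima on both sides as B3LYP-D3(BJ)/def2-SVP gave them, the barrier in electronic energy above the minimum at the reactant end of the path in the gas phase is 62.0 kcal/mol at B3LYP-D3(BJ)/def2-SVP, 60.9 kcal/mol at B3LYP/def2-SVP and 62.7 kcal/mol at M06-2X/def2-TZVP.

The reaction energies are a separate matter, from minimum to minimum. The geometry's own level has a reaction energy in electronic energy between the minima at the two ends of the path at B3LYP-D3(BJ)/def2-SVP in the gas phase that comes to 17.8 kcal/mol. With the dispersion term left out, the computed result is a reaction energy in electronic energy between the minima at the two ends of the path at B3LYP/def2-SVP//B3LYP-D3(BJ)/def2-SVP in the gas phase that comes to 16.5 kcal/mol. The third level yields a reaction energy in electronic energy between the minima at the two ends of the path at M06-2X/def2-TZVP//B3LYP-D3(BJ)/def2-SVP in the gas phase that comes to 15.2 kcal/mol.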